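`C[C:8]1(C)[CH:1]=[CH:5][CH:7]=[C:3](c2ccc(C#N)cc2)[S:9]1`

Question: in the step drawn below, what sits at the reacting atoms, and which bonds are gone or new between which labelled atoms?

Two methyl groups sit on C8 and a phenyl ring with a cyano group at its para position sits on C3, and these two carbons are the ring neighbours of S9 in the step `C[C:8]1(C)[CH:1]=[CH:5][CH:7]=[C:3](c2ccc(C#N)cc2)[S:9]1>>C[C:8](C)=[CH:1]/[CH:5]=[CH:7]\[C:3](c1ccc(C#N)cc1)=[S:9]`.

As drawn, from left to right, this step is a six-electron ring opening of a 2H-thiopyran, in which the bond from sulfur to the saturated ring carbon breaks, to an open-chain thiocarbonyl compound with a cis middle double bond.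

The left side is a neutral six-membered ring of five carbons and one sulfur. Read from the saturated carbon, its atoms run C8, C1, C5, C7, C3, S9, and S9 closes back onto C8. C1 and C5 share a double bond, C7 and C3 share another, and C1, C5 and C7 each carry one hydrogen. C8 and C3 carry no hydrogen on either side of the arrow.

The right side is an open chain: C8, C1, C5, C7 and C3 in a row, with S9 at its end, bonded to C3 alone. At one end of that chain C8 holds its two methyl groups and is bonded to C1; at the other, C3 holds the cyanophenyl group, C7 and S9. S9-C8 is gone, and the product holds no bond between atoms that stand apart in the reactant. S9-C3 rises to a double bond, C8-C1 rises to a double bond, and C5-C7 rises to a double bond. C1-C5 drops to a single bond, and C7-C3 drops to a single bond.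

Reaction energies are differences between the reactant and the product, each at its lowest located minimum; the geometries come from B3LYP-D3(BJ)/def2-SVP and stay the same at both levels; the energies are electronic, in the gas phase.

From M06-2X/def2-TZVP to ωB97M-V/def2-TZVP this step's reaction energy goes from 17.9 kcal/mol to 19.1 kcal/mol; that is a shift of +1.2 kcal/mol.

For this class (290 counted steps), the median shift is +1.4 kcal/mol and eight of ten fall between +0.8 kcal/mol and +1.7 kcal/mol; this step is among those counted and lies inside that span.

With a further step of this class in hand, the estimate of the reaction energy at ωB97M-V/def2-TZVP is the value at M06-2X/def2-TZVP plus 1.4 kcal/mol, with a margin of 0.6 kcal/mol (how far that span reaches from its median); such a margin covers the move from one level to the other and says nothing of the error left at the second.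

On this step: 17.9 kcal/mol plus 1.4 kcal/mol gives 19.3 kcal/mol; at ωB97M-V/def2-TZVP the calculation gives 19.1 kcal/mol; the two values lie 0.2 kcal/mol apart, inside the margin.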